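Which bonds have to be made and broken in `COC(=O)[C:7]#[N+:1][N-:9]C.N#C[C:2]#[C:8]C#N>>COC(=O)[c:7]1[n:1][n:9](C)[c:8](C#N)[c:2]1C#N`? Two have to be made, C7-C2 and N9-C8, and no bond breaks outright. As drawn, from left to right, this step is a 1,3-dipolar cycloaddition of a nitrile imine to an alkyne.

What is the molecule on the left, `C[N-:9][N+:1]#[C:7]C(=O)OC`? Read along its chain. C7 is triply bonded to N1, N1 carries the formal positive charge and is also bonded to N9, and N9 carries the formal negative charge. C7 and N9 are the two ends of this three-atom unit, and you have already seen that each of them takes up a new bond. What sits on those ends? C7 bears a methyl ester group, attached through its carbonyl carbon, and N9 bears a methyl group. N1, in the middle, has no substituent at all.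

Now turn to the partner, `N#C[C:2]#[C:8]C#N`. Its core is the triple bond C2-C8, and each of those two carbons bears a cyano group. As drawn, the two ends of this alkyne carry the same group, so you can tell them apart only by their labels.

How are the ends paired? C7 joins C2, and N9 joins C8. You can trace that in the product, `COC(=O)[c:7]1[n:1][n:9](C)[c:8](C#N)[c:2]1C#N`, which holds one five-membered ring with two neighbouring nitrogens. Walk round it: C7, N1, N9, C8, C2, and back to C7. Every atom of that walk is one of the reacting atoms you have just met.

What becomes of the two triple bonds? C7-N1 starts as a triple bond and ends as a double bond of the ring, and C2-C8 does the same. N1 and N9 carry no formal charge in the product. And the substituents? Each stays on its own atom: the ester group on C7, the methyl group on N9, and one cyano group each on C2 and C8. In the finished ring, then, the two cyano groups stand on neighbouring carbons, and the ester group stands on the carbon between N1 and C2.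

Energies are electronic, at B3LYP-D3(BJ)/def2-SVP in the gas phase, counted from the complex of the two partners; how far a bond has come means the share made of its change in Wiberg bond order between the path's two ends. 5.6 kcal/mol is the barrier, -104.0 kcal/mol the reaction energy. At the saddle point C7-C2 measures 2.32 Å (bond order 0.22) and N9-C8 measures 2.40 Å (bond order 0.17). At the saddle point the two forming bonds have come 15% of their way on the mean; its class, 149 steps computed alike, has a median of 15%, with eight of ten from 13% to 17%: this step lies inside that span. These steps split at their median reaction energy, -107.9 kcal/mol: the more downhill half has its saddle points at a median of 14%, the other half at 16%: 2 points apart, the more downhill half the less far along, but step by step the tie is weak (a correlation of +0.44 between reaction energy and progress; under +0.50): in this class the two halves do not part clearly; this step is of the less downhill half. Beside two other classes computed alike, from the most downhill on, each with its median reaction energy and the median of how far the bonds have come at its saddle points: this step's own class, 149 steps: -107.9 kcal/mol, 15%; 2,117 steps of the kind a Claisen-type [3,3]-sigmatropic rearrangement of an allyl vinyl or allyl aryl ether, sulfide or amine: -16.3 kcal/mol, 44%; 508 steps of the kind a [1,5]-sigmatropic hydrogen shift: -3.4 kcal/mol, 49%. On a next step of this step's class allow for 2 points to either side of the class's median: eight of ten or more of its steps lie within that.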